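What sits on the reacting atoms? In `FC(F)(F)[C:1]#[N+:7][O-:9]`, C1 carries a trifluoromethyl group and is bonded to N7, and N7 is bonded to O9. In `COC(=O)[C:4](OC(C)=O)=[CH2:5]`, C4 carries an ester group and an acetoxy group, while C5 is a methylene end.

What do these molecules become? The step as drawn is `FC(F)(F)[C:1]#[N+:7][O-:9].COC(=O)[C:4](OC(C)=O)=[CH2:5]>>COC(=O)[C@@:4]1(OC(C)=O)[C:1](C(F)(F)F)=[N:7][O:9][CH2:5]1`. As drawn, from left to right, this step is a 1,3-dipolar cycloaddition of a nitrile oxide to an alkene. Two bonds form, C1-C4 and O9-C5, while C4-C5 drops to a single bond and C1-N7 drops from a triple to a double bond. The product holds a ring of five atoms.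

How high should the climb be? The forecaster reasoned that the trifluoromethyl group makes the dipole strongly electron-poor. It reasoned that the acetoxy oxygen pushes density toward C5 and, mistakenly, that this makes C5 the natural site for O9, when that push would instead suit C1, the electrophilic end of the nitrile oxide. It also mistakenly expected the ester to keep C4 accepting toward C1, though a conjugated ester makes the far carbon, C5, the accepting one, and on those premises it concluded that these effects together should ease the climb.

How much energy should the step release? The forecaster reasoned that two pi bonds become two sigma bonds, and it expected a negative reaction energy. It expected the quaternary carbon to temper that energy somewhat.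

What does the climb come to? In what follows, energies are given in electronic energy at ωB97M-V/def2-TZVP//B3LYP-D3(BJ)/def2-SVP in the gas phase, unless something else is named, and a barrier is counted from the separated molecules. The calculation finds a 13.7 kcal/mol barrier in electronic energy above the separated molecules at ωB97M-V/def2-TZVP//B3LYP-D3(BJ)/def2-SVP in the gas phase. The blind forecast of 12.0 kcal/mol for the barrier in electronic energy above the separated molecules at ωB97M-V/def2-TZVP//B3LYP-D3(BJ)/def2-SVP in the gas phase came out 1.7 kcal/mol too low, which counts as a hit.

What do other levels give on the same structures? The barrier in electronic energy above the separated molecules in the gas phase, always with the saddle point and the minima on both sides as optimised at B3LYP-D3(BJ)/def2-SVP, comes to 7.9 kcal/mol at B3LYP-D3(BJ)/def2-SVP, 11.0 kcal/mol at M06-2X/6-31G(d), 17.2 kcal/mol at ωB97X-D/def2-TZVP and 13.7 kcal/mol at ωB97M-V/def2-TZVP. Next come the shifts against the level of the geometries. Going from B3LYP-D3(BJ)/def2-SVP to M06-2X/6-31G(d)//B3LYP-D3(BJ)/def2-SVP, in electronic energy in the gas phase, raises the barrier, counted from the separated molecules, by 3.1 kcal/mol. In the same way, going from B3LYP-D3(BJ)/def2-SVP to ωB97X-D/def2-TZVP//B3LYP-D3(BJ)/def2-SVP, in electronic energy in the gas phase, raises the barrier, counted from the separated molecules, by 9.3 kcal/mol.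

Where does the step lead? The path shows a -35.7 kcal/mol reaction energy in electronic energy between the minima at the two ends of the path at B3LYP-D3(BJ)/def2-SVP in the gas phase. It also shows a -44.9 kcal/mol reaction energy in electronic energy between the minima at the two ends of the path at ωB97M-V/def2-TZVP//B3LYP-D3(BJ)/def2-SVP in the gas phase. The two sides show a -53.3 kcal/mol reaction energy in electronic energy between the separate, relaxed molecules of the two sides at ωB97M-V/def2-TZVP//B3LYP-D3(BJ)/def2-SVP in the gas phase. For the energy of the whole step, the blind forecast of -42.0 kcal/mol for the reaction energy in electronic energy between the separate, relaxed molecules of the two sides at ωB97M-V/def2-TZVP//B3LYP-D3(BJ)/def2-SVP in the gas phase came out 11.3 kcal/mol too high.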